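`C[c:5]1[n:4][n:1][n:6](-c2cccc([N+](=O)[O-])c2)[n:7]1`

Two bonds have to break, C5-N4 and N6-N1, and two others, C5-N7 and N1-N4, are drawn as triple bonds on the product side of the reaction `C[c:5]1[n:4][n:1][n:6](-c2cccc([N+](=O)[O-])c2)[n:7]1>>C[C:5]#[N+:7][N-:6]c1cccc([N+](=O)[O-])c1.[N:4]#[N:1]`. The step drawn here, read from left to right, is a loss of dinitrogen from a 2,5-disubstituted tetrazole to a nitrile imine.

The reactant, `C[c:5]1[n:4][n:1][n:6](-c2cccc([N+](=O)[O-])c2)[n:7]1`, is a five-membered ring of one carbon and four nitrogens, running C5, N4, N1, N6, N7 and back to C5. Two of these ring atoms carry substituents. C5 bears a methyl group. N6 bears a phenyl ring, and that phenyl ring carries a nitro group meta to N6. N1, N4 and N7 bear no substituent. As drawn, the ring atoms carry no formal charge, and the only formal charges in the molecule stand on the nitro group.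

The C5-N4 bond joins the ring carbon to one end of the N1-N4 pair, and the N6-N1 bond joins the other end of that pair to the nitrogen bearing the aryl group. With both of these bonds broken, the five-membered ring is open and N1 and N4 depart as dinitrogen, `N#N`, bonded to each other alone. What stays behind is the open chain `C[C:5]#[N+:7][N-:6]c1cccc([N+](=O)[O-])c1`. Its new feature is the C5-N7 triple bond: C5 now bears the methyl group and N7, N7 carries a positive formal charge, and N6, still attached to N7 and to the aryl group, carries a negative one.

Electronic energies in the gas phase, barriers from the minimum at the reactant end of the path; both levels on geometries from B3LYP-D3(BJ)/def2-SVP. +1.5 kcal/mol: by so much this step's barrier moves from M06-2X/def2-TZVP, 42.8 kcal/mol, to ωB97M-V/def2-TZVP, 44.3 kcal/mol. For that change the class's median is +1.3 kcal/mol over 40 steps computed alike; eight of ten lie between +0.4 kcal/mol and +1.5 kcal/mol; this step lies at the upper edge of that span. What to allow for on a next step of this class computed alike: 0.9 kcal/mol around the barrier at M06-2X/def2-TZVP with the class's median added, as in eight of ten or more of these steps. This step's own sum, 44.1 kcal/mol, misses its barrier at ωB97M-V/def2-TZVP by 0.2 kcal/mol: within the allowance.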